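Note to self, groups first. The left side has two molecules. In `[CH:4]#[N+:6][NH-:9]`, C4 bears one hydrogen and N9 bears one hydrogen, N6 is bonded to both of them, and the formal charges are plus on N6 and minus on N9. In `C[Si](C)(C)C[C:3]#[CH:1]`, C1 is a terminal alkyne carbon with one hydrogen, and C3 bears a methylene carbon that carries a trimethylsilyl group. The right side is one molecule, `C[Si](C)(C)C[c:3]1[cH:4][n:6][nH:9][cH:1]1`. As drawn, from left to right, this step is a 1,3-dipolar cycloaddition of a nitrile imine to an alkyne.

Two bonds form, C4-C3 and N9-C1. C4, the carbon end of the three-atom chain, joins C3, the alkyne carbon with the substituent. N9, the nitrogen end, joins C1, the alkyne carbon with the hydrogen. These new bonds close a five-membered ring, running C3, C4, N6, N9, C1, and the product is a neutral pyrazole with no formal charges left. No atom leaves either partner, and no bond is gone outright. C4-N6 is a triple bond on the left and a double bond in the ring as drawn with localised bonds. C3-C1 goes the same way, from triple on the left to double in that drawing.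

Reaction energies are differences between the separate, relaxed molecules of the two sides; both levels are run on one set of geometries, from B3LYP-D3(BJ)/def2-SVP; electronic energies in the gas phase are used throughout. At B3LYP/def2-SVP this step's reaction energy is -101.4 kcal/mol; at B3LYP-D3(BJ)/def2-SVP it is -107.1 kcal/mol; that is a shift of -5.7 kcal/mol. Over 384 counted steps of this class, the shift has its median at -7.7 kcal/mol; -9.7 kcal/mol to -5.3 kcal/mol holds eight of ten; among those counted, this step lies inside that span. Given a further step of the class, the class's rule gives that step's reaction energy at B3LYP-D3(BJ)/def2-SVP as the one at B3LYP/def2-SVP less 7.7 kcal/mol; 2.4 kcal/mol is the margin (how far that span reaches from its median); the margin tells how well the one level can stand in for the other in this class, not how accurate either is. Applied to this step, the rule turns -101.4 kcal/mol into -109.1 kcal/mol (less 7.7 kcal/mol); the value computed at B3LYP-D3(BJ)/def2-SVP is -107.1 kcal/mol; the difference, 2.0 kcal/mol, is inside the margin.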